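Start with what sits on the reacting atoms in `CC(=O)OC[C:1](=[CH2:9])[CH-:7][N+:6]#[C:2]C>>CC(=O)OC[C:1]1=[CH:7][N:6]=[C:2](C)[CH2:9]1`. C2 carries a methyl group and is joined by a triple bond to N6, which bears the formal plus charge. On the other side of N6 stands C7, with one hydrogen and the formal minus charge. C7 is bonded to C1, and C1 holds the acetoxymethyl group, a methylene carrying the acetate ester. C1 is also double-bonded to C9, a bare methylene end.

As drawn, from left to right, this step is a 1,5-electrocyclisation of a C-vinyl nitrile ylide.

What has to change? One bond forms: C2-C9 closes the chain on itself. The product, `CC(=O)OC[C:1]1=[CH:7][N:6]=[C:2](C)[CH2:9]1`, is a five-membered ring. In the drawing, C1-C9 drops to a single bond and C7-C1 rises to a double bond, while C2-N6 goes from triple to double. That leaves you with some questions. How far apart are C2 and C9 at the saddle point? How far have the other bonds moved by then? What happens to the charge on the two joining carbons? And how high is the climb?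

Take the distance. The calculation has C2-C9 measuring 2.46 Å at the transition state, against C2-C9 measuring 1.51 Å at the product end of the path.

Now the bonding. Bond orders are Wiberg bond orders in the IAO basis and charges are IAO charges, at B3LYP-D3(BJ)/def2-SVP. C2-C9 has covered 25% of the way to its product bond order at the transition state, and the forming bond shows a C2-C9 bond order of 0.32. Among its neighbours you find a C1-C9 bond order of 1.55, a C7-C1 bond order of 1.31 and a C2-N6 bond order of 1.94. On the other side of the nitrogen stands a C7-N6 bond order of 1.39.

Where does that put the saddle point between reactant and product? The transition state is early, and the path has a single stage.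

What about the charges? Compare a charge of -0.02 e on C2 at the reactant end of the path with a charge of 0.06 e on C2 at the transition state. At the other end of the forming bond, set a charge of -0.31 e on C9 at the reactant end of the path beside a charge of -0.33 e on C9 at the transition state.

So how high is the climb? The level is PBE0-D3(BJ)/def2-TZVP//B3LYP-D3(BJ)/def2-SVP in the gas phase and the energies are given in free energy (low modes after Grimme, 1 M), unless something else is named; a barrier is counted from the reactant at its lowest located minimum. The calculation gives a 12.8 kcal/mol barrier in free energy (low modes after Grimme, 1 M) above the reactant at its lowest located minimum at PBE0-D3(BJ)/def2-TZVP//B3LYP-D3(BJ)/def2-SVP in the gas phase.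

And with a continuum solvent around the molecule? Going from the gas phase to the SMD (solvation model based on density) continuum model of acetonitrile at B3LYP-D3(BJ)/def2-SVP, in electronic energy, lowers the barrier, counted from the reactant at its lowest located minimum, by 1.9 kcal/mol. Going from the gas phase to the SMD (solvation model based on density) continuum model of toluene at B3LYP-D3(BJ)/def2-SVP, in electronic energy, moves the barrier, counted from the reactant at its lowest located minimum, by 0.7 kcal/mol, which counts as about the same.

Where does the step end? The path closes with a reaction energy of -44.8 kcal/mol in free energy (low modes after Grimme, 1 M) between the separate, relaxed molecules of the two sides at PBE0-D3(BJ)/def2-TZVP//B3LYP-D3(BJ)/def2-SVP in the gas phase.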